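Look at which groups sit on the reacting atoms of `c1c[n:2]ccc1C1CCC1.[CH2:3]1[O:8][O:1]1>>c1c[n+:2]([O-:8])ccc1C1CCC1.[CH2:3]=[O:1]`. As drawn, from left to right, this step is an oxidation of a pyridine at nitrogen to its N-oxide by a dioxirane. What stands next to N2? You find two ring carbons, each bearing one hydrogen, while N2 itself carries neither hydrogen nor substituent. The cyclobutyl group stands on the ring carbon para to N2, at the far side of the pyridine ring. And the other molecule? It is a three-membered ring of one carbon and two oxygens. Its carbon, C3, bears two hydrogens and no other group, and O8 and O1 have only each other and C3 as neighbours. Which bonds change, then? You can read that off by following O8: N2-O8 forms, O8-O1 breaks and O8-C3 breaks. O1-C3 rises to a double bond. What is new in the products? N2 now bears O8 and a formal plus charge, O8 bears a formal minus charge, and C3 and O1 make up formaldehyde.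

The geometries come from B3LYP-D3(BJ)/def2-SVP; the barriers, electronic energies in the gas phase, count from the separated molecules. From M06-2X/def2-TZVP to ωB97M-V/def2-TZVP this step's barrier goes from 23.0 kcal/mol to 19.6 kcal/mol: by -3.4 kcal/mol. Of its class 33 steps are computed alike: for them that move has a median of -3.4 kcal/mol, and eight of ten lie between -3.6 kcal/mol and -3.2 kcal/mol: this step lies inside that span. For a next step of this class computed alike, add the class's median to its barrier at M06-2X/def2-TZVP and allow 0.2 kcal/mol either way for the barrier at ωB97M-V/def2-TZVP: among the steps counted the allowance covered eight of ten or more. Taken as it is, this step's barrier at M06-2X/def2-TZVP misses the one at ωB97M-V/def2-TZVP by 3.4 kcal/mol; adding the median gives 19.6 kcal/mol and leaves 0.0 kcal/mol: within the allowance. This step does not belong to the 33 steps counted.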